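Start with what the drawing of `C[C:3](=O)[CH:1](C)[CH:6]=[C:8]=O` shows. C1 is a methine carbon that carries a methyl group, the acetyl group through its carbonyl carbon C3, and the ketene arm through C6. C6 bears one hydrogen and is double-bonded to C8, the ketene carbon, which ends in its own oxygen. The product `C[C:3](=O)[CH:6]1[C:8](=O)[CH:1]1C` is a cyclopropanone: a three-membered ring made of C6, C8 and C1, with the ring carbonyl at C8, the methyl group still on C1, and the acetyl group now on C6.

Reading one drawing against the other gives the bookkeeping. C1-C8 forms and closes the small ring. C1-C3 breaks, and C3-C6 forms, so the acetyl group moves from C1 to the neighbouring carbon. C6-C8 drops to a single bond. At the saddle point the reacting atoms C1, C3, C6 and C8 form a ring of four atoms.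

The saddle point and the minima on both sides were optimised at B3LYP-D3(BJ)/def2-SVP; the other levels are single points on those structures. Two questions are open. How high is the climb for an acetyl shift coupled to ring closure? How far does that number differ between these levels?

A word on conventions: unless something else is named, an energy here is an electronic energy at B3LYP-D3(BJ)/def2-SVP in the gas phase, and a barrier is counted from the minimum at the reactant end of the path.

For the barrier, with the saddle point and the minima on both sides kept as optimised at B3LYP-D3(BJ)/def2-SVP, the barrier in electronic energy above the minimum at the reactant end of the path in the gas phase comes to 76.4 kcal/mol at B3LYP-D3(BJ)/def2-SVP, 76.5 kcal/mol at B3LYP/def2-SVP and 75.2 kcal/mol at M06-2X/def2-TZVP.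

Next come the reaction energies. The geometry's own level gives a 17.8 kcal/mol reaction energy in electronic energy between the minima at the two ends of the path at B3LYP-D3(BJ)/def2-SVP in the gas phase. The single point with the dispersion term left out gives a 17.3 kcal/mol reaction energy in electronic energy between the minima at the two ends of the path at B3LYP/def2-SVP//B3LYP-D3(BJ)/def2-SVP in the gas phase. The remaining single point yields an 18.6 kcal/mol reaction energy in electronic energy between the minima at the two ends of the path at M06-2X/def2-TZVP//B3LYP-D3(BJ)/def2-SVP in the gas phase.

Now the shifts for the barrier. As for dispersion, at B3LYP-D3(BJ)/def2-SVP, in electronic energy, the D3(BJ) dispersion term moves the barrier, counted from the minimum at the reactant end of the path, by 0.1 kcal/mol, which counts as about the same. For the other level, going from B3LYP-D3(BJ)/def2-SVP to M06-2X/def2-TZVP//B3LYP-D3(BJ)/def2-SVP, in electronic energy in the gas phase, lowers the barrier, counted from the minimum at the reactant end of the path, by 1.3 kcal/mol.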